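The question: which bonds change in this step, between which atoms, and what barrier does the calculation give for it?

The step as drawn is `C[N:6]1[C:2](=[O:3])[C:5](=O)[CH:8]=[C:7]1c1ccc(C(=O)C(F)(F)F)cc1>>C/[N:6]=[C:7](\c1ccc(C(=O)C(F)(F)F)cc1)[CH:8]=[C:5]=O.[C-:2]#[O+:3]`. As drawn, from left to right, this step is a loss of carbon monoxide from a pyrrole-2,3-dione to an imidoylketene.

N6 carries a methyl group and stands in the ring between C2 and C7. C2 is a carbonyl carbon with O3 as its oxygen, and it is bonded to C5, a second carbonyl carbon, so the two carbonyl groups are adjacent. C5 is bonded to C8, and C8 carries a hydrogen atom and is joined by a double bond to C7. C7 carries the aryl group: a benzene ring with a trifluoroacetyl group in the para position. The reactant's ring is a five-membered ring of one nitrogen and four carbon atoms. All five of its ring bonds are on the list of changes, and C2-O3 joins them; the methyl group, the benzene ring and the trifluoroacetyl group keep their bonds as drawn.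

Two bonds break: N6-C2 and C2-C5. These are the two ring bonds of C2, so C2 and O3 end up as a separate molecule, carbon monoxide, and C2-O3 rises to a triple bond. N6-C7 rises to a double bond, C5-C8 rises to a double bond, and C8-C7 drops to a single bond.

The product is an open chain. What is new in it is a carbon-nitrogen double bond, with the methyl group on N6 and the aryl group on C7, and a ketene unit, in which C5 bears its oxygen and a double bond to C8.

B3LYP-D3(BJ)/def2-SVP, gas phase, for energies, geometries and harmonic frequencies alike; in this class one molecule passes through the saddle point, and both barriers count from the reactant at its lowest located minimum. Vibrations keep half a quantum each even at absolute zero: the zero-point energy; its change on the way to the saddle point goes into the barrier. In electronic energy 44.8 kcal/mol, with zero-point energy 41.3 kcal/mol: this reaction's correction comes to -3.5 kcal/mol. 176 reactions of the class are counted: their median correction is -3.5 kcal/mol, and four of five run from -3.7 kcal/mol to -3.2 kcal/mol. Taking 3.5 kcal/mol off the electronic barrier of each of these reactions gave the one with zero-point energy to within 0.3 kcal/mol in at least four cases in five: the margin to keep. 44.8 kcal/mol less 3.5 kcal/mol leaves 41.3 kcal/mol; computed: 41.3 kcal/mol; the gap, 0.0 kcal/mol, lies inside the margin.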